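`C[c:8]1o[c:9](N)[cH:7][c:3]1C`

A: The bond to be made is C9-C8. In the drawn structures that is the only new link, and none is broken. The starting ring is `C[c:8]1o[c:9](N)[cH:7][c:3]1C`, a ring of five atoms with one oxygen. C8 and C9 are the two carbons beside that oxygen. C8 carries a methyl group and C9 the amino group.

B: So C8 and C9 are already tied through the oxygen. Joining them directly closes a ring of three atoms: C8, the oxygen and C9.

A: Yes, and the same link closes a ring of four carbons on the other side: C8, C3, C7 and C9. The product is `C[C:8]12O[C:9]1(N)[CH:7]=[C:3]2C`, two small rings that share the new bond.

B: What about the other ring bonds?

A: As drawn, C9-C7 drops to a single bond, and so does C8-C3. C3-C7 rises to a double bond. C3 keeps its methyl group and C7 its hydrogen.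

B: Then here are my questions. How long is the gap between C8 and C9 where the bonds start to change, and what does the molecule cost there? Where on the path does the transition state lie? How high is the barrier? And what does the product end look like?

A: Two conventions are needed for that. On the bonds, by bond order is meant the Wiberg bond order in the IAO basis, by charge the IAO charge. On the energies, the level is B3LYP-D3(BJ)/def2-SVP in the gas phase and the energies are given in electronic energy, unless something else is named; a barrier is counted from the minimum at the reactant end of the path.

B: Good. Take me to the reactant end of the stretch and look across the oxygen, from C8 to C9.

A: The calculation finds that 7% into the stretch of the path in which the bonds change, the electronic energy at B3LYP-D3(BJ)/def2-SVP in the gas phase stands at 85.6 kcal/mol above the minimum at the reactant end of the path; C9-C8 is 1.98 Å long (bond order 0.17).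

B: Noted. Does the path pause anywhere between here and the product?

A: By the calculation, the path runs in one stage.

B: Then where is the top?

A: According to the calculation, the transition state comes at 35% of the stretch of the path in which the bonds change. As a verdict on its place, judged by how far the bond changes have come, the transition state is early.

B: And how does the new bond stand against that mark?

A: On the same scale, C9-C8 reaches half of its change at 45% of the stretch of the path in which the bonds change.

B: Now the height.

A: The calculation gives a barrier of 88.1 kcal/mol in electronic energy above the minimum at the reactant end of the path at B3LYP-D3(BJ)/def2-SVP in the gas phase. A single-point energy on the same geometries yields a barrier of 86.2 kcal/mol in electronic energy above the minimum at the reactant end of the path at ωB97M-V/def2-TZVP//B3LYP-D3(BJ)/def2-SVP in the gas phase.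

B: Two levels, then, for one saddle point. What remains is the product end. There I want the same two things as at the start: the distance across the three-membered ring and the energy of the bicycle.

A: At that end the calculation shows the closed ring: 100% into the stretch of the path in which the bonds change, the electronic energy at B3LYP-D3(BJ)/def2-SVP in the gas phase stands at 75.2 kcal/mol above the minimum at the reactant end of the path; C9-C8 is 1.49 Å long (bond order 0.87).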